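`Fc1ccccc1[C:1]#[N+:9][O-:8].C[C:7](C)=[CH2:2]>>C[C:7]1(C)[C:1](c2ccccc2F)=[N:9][O:8][CH2:2]1`

`[CH:1]#[N+:9][O-:8].C[C:7](C)=[CH2:2]>>C[C:7]1(C)[CH:1]=[N:9][O:8][CH2:2]1`

Taken from left to right as drawn, the one reaction is a 1,3-dipolar cycloaddition of a nitrile oxide to an alkene and so is the other.

The single change between the two structures lies on C1, which bears a 2-fluorophenyl group in the 2-fluorophenyl member and a hydrogen atom in the hydrogen member. Each left-hand side holds two separate molecules. One is the nitrile oxide, a chain of C1, N9 and O8 with a triple bond C1-N9, a positive formal charge on N9 and a negative formal charge on O8. The other is an alkene with a double bond C7-C2, two methyl groups on C7 and a methylene end at C2. Each right-hand side holds one molecule, a five-membered ring running C1, N9, O8, C2, C7 and back to C1. Two bonds are new: C1-C7 and O8-C2. C1-N9 drops to a double bond, C7-C2 drops to a single bond, and the formal charges on N9 and O8 are gone. The changed group sits directly on C1, an atom whose bonds change: on the chain carbon of the nitrile oxide at the left, on the ring carbon double-bonded to N9 at the right. The fluorine of the 2-fluorophenyl member stands further off, on the phenyl carbon next to the one bonded to C1.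

For both members the reaction energy is taken between the separate, relaxed molecules of the two sides, right-hand side less left-hand side; two reaction energies within 1.0 kcal/mol of each other are too close to call; otherwise the more negative one is named as the lower; only the level changes; the reaction energies stay electronic and in the gas phase; structures are not part of the comparison: reactants and products are those optimised at B3LYP-D3(BJ)/def2-SVP for both levels. At B3LYP-D3(BJ)/def2-SVP the reaction energy of the 2-fluorophenyl member is -39.7 kcal/mol and that of the hydrogen member -39.8 kcal/mol: too close to call, the difference being 0.1 kcal/mol. Taken at B3LYP-D3(BJ)/def2-TZVP, the reaction energy is -34.0 kcal/mol in the 2-fluorophenyl member's case and -36.4 kcal/mol in the hydrogen member's: a difference of 2.4 kcal/mol, and the hydrogen member lies lower. On paper, the hydrogen member's reaction forwards and the 2-fluorophenyl member's backwards add up to an exchange, whose energy is the hydrogen member's reaction energy less the 2-fluorophenyl member's. As the level changes, the 2-fluorophenyl member's reaction energy shifts by +5.7 kcal/mol, the hydrogen member's by +3.4 kcal/mol; the difference between the two changes by 2.3 kcal/mol, from -0.1 kcal/mol to -2.4 kcal/mol. Within the class (865 counted pairs from 961 reactions), signs aside, the median is 4.4 kcal/mol for a reaction energy's shift and 0.5 kcal/mol for a difference's change, and 0.9 kcal/mol bounds the change in eight pairs out of ten; ranking is possible at B3LYP-D3(BJ)/def2-SVP for 624 pairs: at B3LYP-D3(BJ)/def2-TZVP the ranking comes out the same in 541, opposite in none, too close to call in 83; this pair was itself counted. If a further pair from the class is to be judged, the difference at B3LYP-D3(BJ)/def2-SVP is kept as the estimate at B3LYP-D3(BJ)/def2-TZVP, with 0.9 kcal/mol either way covering eight cases out of ten; the ranking is kept in 541 of 624 ranked pairs; for a single reaction energy the median shift is 4.4 kcal/mol, two times the difference's 0.5 kcal/mol or more; the 0.9 kcal/mol reflects how the differences scatter, not how accurate either level is. For this pair the rule is off by 2.3 kcal/mol, a miss outside the 0.9 kcal/mol that covers eight pairs in ten; the call is too close at B3LYP-D3(BJ)/def2-SVP; at B3LYP-D3(BJ)/def2-TZVP the lower reaction energy belongs to the hydrogen member.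

How often such an estimate holds was counted on some computed cases of the class; for further cases it may hold less often.

With the geometries unchanged, a better level, ωB97M-V/def2-TZVP, gives reaction energies of -45.9 kcal/mol for the 2-fluorophenyl member and -46.2 kcal/mol for the hydrogen member. By those values the two reaction energies are too close to rank.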